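`C[C:2](C)=[CH:5][NH:8][C:3](N)=O`

Two methyl groups sit on C2, which stands at one end of a carbon-carbon double bond; C5 at the other end bears one hydrogen and the nitrogen N8. N8 bears one hydrogen as well and links this alkenyl unit to C3, the carbonyl carbon of a urea, whose other nitrogen is an unsubstituted amino group. The step as drawn is `C[C:2](C)=[CH:5][NH:8][C:3](N)=O>>[H]/[N:8]=[CH:5]/[C:2](C)(C)[C:3](N)=O`. What is called its class here: steps of two public data sets, computed anew, whose bonds form, break and change in order between the same elements and in the same pattern as this one's.

Where does the carbonyl carbon go? C3 starts on N8 and ends on C2. The bond N8-C3 breaks and the new bond C3-C2 forms, so the carbamoyl group, C3 with its oxygen and its amino group, passes whole from nitrogen to carbon.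

What becomes of the double bond of the reactant? C2-C5 drops to a single bond, and N8-C5 rises to a double bond. The hydrogen on C5, the hydrogen on N8 and the two methyl groups on C2 all stay where they are.

What do the reacting atoms form at the saddle point? C2, C5, N8 and C3 form a ring of four atoms there, with C3 passing between N8 and C2.

What is new in the product? It is an imine joined to a primary amide. C2 is now a quaternary carbon, bearing two methyl groups, C5 and C3, and N8 is the imine nitrogen.

Geometries from B3LYP-D3(BJ)/def2-SVP; on them electronic energies in the gas phase, barriers from the minimum at the reactant end of the path. At M06-2X/def2-TZVP this step's barrier is 72.4 kcal/mol, at ωB97M-V/def2-TZVP 70.6 kcal/mol: a move by -1.8 kcal/mol. The class's own record, 196 steps computed alike: a median move of -1.6 kcal/mol, eight of ten from -2.2 kcal/mol to 0.0 kcal/mol: this step lies inside that span. What to allow for on a next step of this class computed alike: 1.6 kcal/mol around the barrier at M06-2X/def2-TZVP with the class's median added, as in eight of ten or more of these steps. On this step itself 72.4 kcal/mol with the median added gives 70.8 kcal/mol, 0.2 kcal/mol from the 70.6 kcal/mol at ωB97M-V/def2-TZVP: within that allowance; with nothing added the two barriers lie 1.8 kcal/mol apart; this step is one of the 196 steps counted.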